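`[H]/[N:5]=[CH:3]\[C:9](=C)[CH:6](O)[OH:8]`

N5-H8 to be made, O8-H8 and C6-C9 to be broken: that is the job in `[H]/[N:5]=[CH:3]\[C:9](=C)[CH:6](O)[OH:8]>>O[CH:6]=[O:8].C=[C:9]=[CH:3][NH2:5]`. A hydrogen-nitrogen bond forms, a carbon-carbon bond breaks, a hydrogen-oxygen bond breaks, a carbon-carbon single bond becomes a double bond, a carbon-oxygen single bond becomes a double bond and a carbon-nitrogen double bond becomes a single bond: this step and the other members of its class, steps that start from one molecule, taken from a public data set and computed anew, share this pattern of bonds. Of a structure only the changing bonds, and which of them have an atom in common, decide on membership; 10 non-hydrogen atoms is the largest member's size. What do you have on the left? One molecule, and C9 is its branching point: it carries a methylene end through a double bond, and single bonds to C3 and C6. C3 bears one hydrogen and is double-bonded to N5, an imine nitrogen with a hydrogen of its own. C6 bears one hydrogen and two hydroxyl groups, and O8 with its H8 is one of those groups. Where does H8 go? From O8 across to N5. C6-O8 rises to a double bond, C9-C3 rises to a double bond, and C3-N5 drops to a single bond. At the saddle point the reacting atoms form a ring of six atoms: N5, H8, O8, C6, C9 and C3. And what do you get on the right? Two molecules. C6 comes away as formic acid, with its new double bond to O8. The other product is an allene: C9 now stands between two double bonds, one of them to C3, and N5 is an amino group on C3, with H8 as one of its two hydrogens. Counted from the minimum at the reactant end of the path: electronic energies, gas phase, geometries from B3LYP-D3(BJ)/def2-SVP throughout. This step's barrier is 45.0 kcal/mol at B3LYP-D3(BJ)/def2-SVP and 49.9 kcal/mol at ωB97M-V/def2-TZVP: it moves by +4.9 kcal/mol. Of its class 31 steps are computed alike: for them that move has a median of +5.1 kcal/mol, and eight of ten lie between +3.4 kcal/mol and +7.3 kcal/mol: this step lies inside that span. In eight of ten or more of these steps the class's median, added to the barrier at B3LYP-D3(BJ)/def2-SVP, gave the barrier at ωB97M-V/def2-TZVP to within 2.2 kcal/mol: on a next step of the class computed alike allow for that much. This step's own barriers, 45.0 kcal/mol at B3LYP-D3(BJ)/def2-SVP and 49.9 kcal/mol at ωB97M-V/def2-TZVP, differ by 4.9 kcal/mol; with the median added the sum reads 50.1 kcal/mol and misses by 0.2 kcal/mol: within the allowance. This step is itself among the 31 steps counted.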